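Bonds to make and break in `CC(=O)[C:5]#[N+:3][O-:2].CCOC(=O)[C:4]#[CH:9]>>CCOC(=O)[c:4]1[o:2][n:3][c:5](C(C)=O)[cH:9]1`: C5-C9 forms, joining the carbon of the dipole to the hydrogen-bearing end of the alkyne, and O2-C4 forms, joining the oxygen of the dipole to the alkyne's substituted carbon; no bond is drawn as breaking outright. The dipole is a nitrile oxide. C5 is triply bonded to N3, N3 carries the formal positive charge, and O2 carries the formal negative charge. An acetyl group sits on C5, its carbonyl carbon bonded directly to C5 and carrying a methyl group. The other partner is a terminal alkyne, ethyl propiolate. C4 and C9 share the triple bond, C9 bears one hydrogen, and an ethyl ester group sits on C4, its carbonyl carbon bonded directly to C4 and the ethoxy oxygen one atom further out. In the product, C5-N3 and C9-C4 are triple bonds no longer, and O2, N3, C5, C9 and C4 make up a new five-membered ring, an isoxazole.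

A card (the numbers of one class's reactions, counted together) of this reaction's class rests on 42 reactions that we have computed ourselves; each is, as drawn, a 1,3-dipolar cycloaddition of a nitrile oxide to an alkyne; all of them pair a nitrile oxide with a terminal alkyne; of each the card counts the path that bonds the substituted carbon of the alkyne to the oxygen end of the dipole. A barrier counts from the separated molecules; all energies are electronic, at ωB97M-V/def2-TZVP//B3LYP-D3(BJ)/def2-SVP in the gas phase. From 8.6 kcal/mol to 14.7 kcal/mol run the middle eight tenths of the card's barriers; the median of all is 11.2 kcal/mol. On its own members, one left out at a time, the card's estimate errs by 2.3 kcal/mol on the mean and stays within two kcal/mol for 50% of them. The estimate for this reaction is 11.3 kcal/mol: the median of the members beside it. This reaction's calculated barrier is 9.0 kcal/mol. Of the card's barriers eight in ten fill a range, and this one lies inside it. By 2.3 kcal/mol the estimate is too high: a miss about as large as the card's mean error, 2.3 kcal/mol. At the saddle point, for C5-C9 eight of ten of the card's reactions have 2.10 Å to 2.21 Å, the card estimates 2.16 Å, and the calculation gives 2.12 Å; for O2-C4 eight of ten of the card's reactions have 2.39 Å to 3.02 Å, the card estimates 2.68 Å, and the calculation gives 2.65 Å.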